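What has to happen to get from left to right in `COc1ccc(/[CH:8]=[CH:1]/[CH2:3][SiH3:5])cc1>>COc1ccc([C@H:8]([CH:1]=[CH2:3])[SiH3:5])cc1`, how high is the barrier, and what do I allow for on a next step of this kind?

Si5-C8 has to be made and Si5-C3 has to be broken; those are the two bonds at silicon that change. As drawn, from left to right, this step is a 1,3-silyl shift of an allylsilane. Start with the reactant, one neutral molecule with no formal charge on any atom. It is built on a benzene ring that carries a methoxy group and, para to that group, a three-carbon chain. C8 is the chain carbon attached to the ring; it bears one hydrogen and is double-bonded to C1, which bears one hydrogen as well. The double bond is drawn trans, with the ring on C8 and C3 on C1 on opposite sides. C3 is a methylene carbon, singly bonded to C1 and to Si5. Si5 carries three hydrogens besides C3. C1 stands between C3 and C8, the two carbons that exchange the silyl group. The three hydrogens on Si5 stay on it, and each carbon of the chain keeps the hydrogens it has. In the product C3-C1 rises to a double bond and C1-C8 drops to a single bond, which leaves C3 as the terminal methylene end of a vinyl group. C8 now bears the silyl group, its hydrogen, the ring and that vinyl group: four different substituents, drawn as a single configuration. Reactant and product are isomers.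

Gas phase, electronic energies, barriers from the reactant at its lowest located minimum; the geometries come from B3LYP-D3(BJ)/def2-SVP. At B3LYP-D3(BJ)/def2-SVP this step's barrier is 48.8 kcal/mol, at ωB97M-V/def2-TZVP 48.0 kcal/mol: a move by -0.8 kcal/mol. Eight of ten of the 135 steps of its class computed alike show a move between -2.7 kcal/mol and 0.0 kcal/mol, with a median of -1.4 kcal/mol: this step lies inside that span. What to allow for on a next step of this class computed alike: 1.4 kcal/mol around the barrier at B3LYP-D3(BJ)/def2-SVP with the class's median added, as in eight of ten or more of these steps. This step's own sum, 47.4 kcal/mol, misses its barrier at ωB97M-V/def2-TZVP by 0.6 kcal/mol: within the allowance; taken as it is, the barrier at B3LYP-D3(BJ)/def2-SVP misses that at ωB97M-V/def2-TZVP by 0.8 kcal/mol; this step is itself among the 135 steps counted.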